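In `COC(=O)[C:8](C#N)=[N+:7]=[N-:6].C1CC[C:2](=[S:4])C1>>COC(=O)[C@:8]1(C#N)[N:7]=[N:6][C:2]2(CCCC2)[S:4]1` the bonds that have to be made are C8-S4 and N6-C2, and no bond breaks outright. The step drawn here, read from left to right, is a 1,3-dipolar cycloaddition of a diazo compound to a thiocarbonyl group. The diazo compound is methyl cyanodiazoacetate, `COC(=O)[C:8](C#N)=[N+:7]=[N-:6]`. Its carbon C8 carries a methyl ester group and a cyano group and no hydrogen, and it heads the three-atom chain C8, N7, N6, in which N7 bears the formal positive charge and N6 the formal negative charge. The thiocarbonyl partner is cyclopentanethione, `[S:4]=[C:2]1CCCC1`, in which C2 is a member of a five-membered carbocycle, bears two ring methylene groups and is double-bonded to the sulfur S4. The terminal nitrogen N6 bonds to the thiocarbonyl carbon C2, and the diazo carbon C8 bonds to S4, so each end of the three-atom chain meets one end of the thiocarbonyl group. In the same step C8-N7 drops to a single bond and S4-C2 drops to a single bond. N7-N6 is drawn as a double bond on each side of the arrow, and the drawn product carries no formal charge on N7 or N6. At the saddle point the reacting atoms form a ring of five atoms, and the ester carbonyl group is s-cis to the reacting C8-N7 double bond. New in `COC(=O)[C@:8]1(C#N)[N:7]=[N:6][C:2]2(CCCC2)[S:4]1` is a five-membered ring of S4, C8, N7, N6 and C2. C2 is now a spiro centre that bears S4 and N6, and C8 is a stereocentre, drawn in one configuration, that bears the ester group, the cyano group, S4 and N7. Both barriers are electronic energies in the gas phase, counted from the separated molecules, on geometries from B3LYP-D3(BJ)/def2-SVP. At M06-2X/def2-TZVP this step's barrier is 17.0 kcal/mol, at ωB97M-V/def2-TZVP 15.1 kcal/mol: a move by -1.9 kcal/mol. In its class, 34 steps computed alike, the same change comes to -1.2 kcal/mol in the median and to between -1.7 kcal/mol and -0.5 kcal/mol in eight of ten: this step lies under the lower end of that span. What to allow for on a next step of this class computed alike: 0.7 kcal/mol around the barrier at M06-2X/def2-TZVP with the class's median added, as in eight of ten or more of these steps. This step's own sum, 15.8 kcal/mol, misses its barrier at ωB97M-V/def2-TZVP by 0.7 kcal/mol: within the allowance; the allowance is the longer of the span's two sides, so a step beyond the span's nearer end can still lie within the allowance; taken as it is, the barrier at M06-2X/def2-TZVP misses that at ωB97M-V/def2-TZVP by 1.9 kcal/mol; this step is one of the 34 steps counted.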